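Question: what do the exo and endo paths of the reaction `CC[C:3](=[CH2:5])[CH:1]=[O:9].C1C[CH:7]=[CH:6]1>>CC[C:3]1=[CH:1][O:9][C@H:7]2CC[C@H:6]2[CH2:5]1` look like at their transition states, and how do their barriers compare?

In `CC[C:3](=[CH2:5])[CH:1]=[O:9]`, C3 is the substituted alkene carbon: it bears the ethyl group and is joined to the aldehyde carbon C1, which carries O9 as its carbonyl oxygen. The other alkene carbon, C5, is a methylene end with two hydrogens and no substituent. In `C1C[CH:7]=[CH:6]1`, C6 and C7 are the two alkene carbons of a four-membered ring; each bears one hydrogen, and two methylene carbons complete the ring. Read along the chain, C5, C3, C1 and O9 make a unit of four atoms with C5 and O9 at its ends, and these two ends are the atoms that meet the alkene carbons.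

Two bonds form: C5-C6 and O9-C7. Inside the chain, C3-C1 rises to a double bond. C5-C3 drops to a single bond, C1-O9 drops to a single bond, and C6-C7 drops to a single bond as well. The new molecule has a six-membered ring holding one oxygen, fused to the four-membered ring, and the ethyl group stays on a carbon of the new double bond.

Both paths make and break exactly these bonds. In each of them the reacting atoms form a ring of six atoms at the transition state. The fork lies in the name: one path is exo and leads to `CCC1=CO[C@H]2CC[C@H]2C1`, the other is endo and leads to `CCC1=CO[C@@H]2CC[C@@H]2C1`. These two products are mirror images, and the hand drawn is arbitrary: each path gives both.

The forecaster reasoned that the cyclobutene carried no unsaturated group, so nothing electronic would separate the two approaches. The forecaster expected that the endo arrangement would bring the ring methylenes close to the aldehyde hydrogen and to the ethyl group on C3. The forecaster reasoned that the exo arrangement would send those methylenes into open space. It also reasoned that the four-membered ring would tolerate the puckering of the endo geometry less well. The forecaster expected that the exo path would have the lower barrier, with the ethyl group on C3 as the main cause of a penalty on the endo path.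

Energies are given in electronic energy at ωB97M-V/def2-TZVP//B3LYP-D3(BJ)/def2-SVP in the gas phase, unless something else is named, and a barrier is counted from the separated molecules. For the two barriers, the blind forecast that the exo path would have the lower barrier does not hold: the barrier in electronic energy above the separated molecules at ωB97M-V/def2-TZVP//B3LYP-D3(BJ)/def2-SVP in the gas phase on the exo path, 23.9 kcal/mol, and that on the endo path, 23.2 kcal/mol, are about the same.

What remains is how each path reaches its transition state. The charges are IAO charges and the bond orders are of Wiberg's kind, in the IAO basis, at B3LYP-D3(BJ)/def2-SVP. On the exo path, the optimised structure shows 2.06 Å for C5-C6 and 2.21 Å for O9-C7 at the exo transition state. At the exo transition state, C5-C6 is further along than O9-C7. The endo saddle point shows 2.03 Å for C5-C6 and 2.24 Å for O9-C7 at the endo transition state. At the endo transition state, O9-C7 is less advanced than C5-C6. As for the place of the saddle point along the path, the transition state is early in both paths.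

Set side by side, the barrier in electronic energy above the separated molecules at ωB97M-V/def2-TZVP//B3LYP-D3(BJ)/def2-SVP in the gas phase of the endo path and that of the exo path lie 0.7 kcal/mol apart, which counts as about the same. The endo path and the exo path lie too close to name a winner. Turning to the structures of the two saddle points, the two paths are about the same in the C5-C6 distance, the charge on C5, the charge on O9, the charge on C6 and the charge on C7, all at the transition state. The two products come next: the reaction energy in electronic energy between the separate, relaxed molecules of the two sides at ωB97M-V/def2-TZVP//B3LYP-D3(BJ)/def2-SVP in the gas phase on the exo path, -33.7 kcal/mol, and that on the endo path, -33.2 kcal/mol, are about the same. The small gap between them can only come from the conformers computed. One further pair of barriers remains: the barrier in electronic energy above the separated molecules at B3LYP-D3(BJ)/def2-SVP in the gas phase on the exo path, 17.0 kcal/mol, and that on the endo path, 16.7 kcal/mol, are about the same.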